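Looking at `O=[C:7]=[CH:6]/[CH:5]=[CH:3]\[CH:9]=[CH:1]/C1OCCO1>>O=[C:7]1[CH:6]=[CH:5][CH:3]=[CH:9][C@H:1]1C1OCCO1`, how high is the barrier, and which of the numbers quoted for one saddle point is the barrier?

Start with the bonds that have to change. C7-C1 forms and closes the ring, joining C7, the carbon that carries the oxygen, to C1, the carbon that carries the dioxolane ring. Along the chain, C7-C6 drops to a single bond, C6-C5 rises to a double bond, C5-C3 drops to a single bond, C3-C9 rises to a double bond, and C9-C1 drops to a single bond. As drawn, from left to right, this step is a six-electron ring closure of a dienylketene to a cyclohexa-2,4-dienone.

So much can be read from the drawing alone. How high is the saddle point above the open chain? What happens to that figure when the kind of energy changes? What happens when the same structures go to another level of theory, or into a continuum?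

Barriers are counted from the minimum at the reactant end of the path; unless something else is named they are given in electronic energy, in the gas phase, at ωB97M-V/def2-TZVP//B3LYP-D3(BJ)/def2-SVP. The saddle point of this closure stands at a barrier of 15.5 kcal/mol in electronic energy above the minimum at the reactant end of the path at ωB97M-V/def2-TZVP//B3LYP-D3(BJ)/def2-SVP in the gas phase.

Now keep the structures and change only the kind of energy. With zero-point energy included, the calculation has a barrier of 15.4 kcal/mol in electronic energy with zero-point energy above the minimum at the reactant end of the path at ωB97M-V/def2-TZVP//B3LYP-D3(BJ)/def2-SVP in the gas phase. Enthalpy is the next kind, and here the step has a barrier of 14.6 kcal/mol in enthalpy above the minimum at the reactant end of the path at ωB97M-V/def2-TZVP//B3LYP-D3(BJ)/def2-SVP in the gas phase.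

The free energy of activation is the difference in Gibbs free energy between the saddle point and the starting minimum, the quantity that enters the rate constant of transition state theory. For this closure we find a barrier of 16.9 kcal/mol in free energy (harmonic, 1 atm) above the minimum at the reactant end of the path at ωB97M-V/def2-TZVP//B3LYP-D3(BJ)/def2-SVP in the gas phase. The treatment of the low modes is the next choice, and it brings a barrier of 16.4 kcal/mol in free energy (low modes after Grimme, 1 atm) above the minimum at the reactant end of the path at ωB97M-V/def2-TZVP//B3LYP-D3(BJ)/def2-SVP in the gas phase. The standard state is the remaining choice, and here the step has a barrier of 16.4 kcal/mol in free energy (low modes after Grimme, 1 M) above the minimum at the reactant end of the path at ωB97M-V/def2-TZVP//B3LYP-D3(BJ)/def2-SVP in the gas phase.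

Next, hold the geometries and change the method of the energy calculation. Keeping the structures of the saddle point and of the minima on both sides as B3LYP-D3(BJ)/def2-SVP gave them, the barrier in electronic energy above the minimum at the reactant end of the path in the gas phase is 11.3 kcal/mol at B3LYP-D3(BJ)/def2-SVP, 10.5 kcal/mol at B3LYP-D3(BJ)/6-31G(d), 12.9 kcal/mol at B3LYP-D3(BJ)/def2-TZVP, 15.6 kcal/mol at M06-2X/def2-TZVP and 15.5 kcal/mol at ωB97M-V/def2-TZVP. As one of the changes, in electronic energy in the gas phase, the change from B3LYP-D3(BJ)/def2-SVP to M06-2X/def2-TZVP//B3LYP-D3(BJ)/def2-SVP raises the barrier, counted from the minimum at the reactant end of the path, by 4.3 kcal/mol.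

What about a continuum around the molecule? Going from the gas phase to the SMD (solvation model based on density) continuum model of acetonitrile at B3LYP-D3(BJ)/def2-SVP, in electronic energy, moves the barrier, counted from the minimum at the reactant end of the path, by 0.3 kcal/mol, which counts as about the same. For the other solvent, going from the gas phase to the SMD (solvation model based on density) continuum model of toluene at B3LYP-D3(BJ)/def2-SVP, in electronic energy, moves the barrier, counted from the minimum at the reactant end of the path, by 0.1 kcal/mol, which counts as about the same.

Where does the step lead, once the ring is closed? The closure has a reaction energy in electronic energy between the minima at the two ends of the path at ωB97M-V/def2-TZVP//B3LYP-D3(BJ)/def2-SVP in the gas phase that comes to -28.0 kcal/mol.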